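`FC(F)[C:1]#[N+:2][S-:5].CC[C:4](C1CC1)=[O:6]>>CC[C@:4]1(C2CC2)[S:5][N:2]=[C:1](C(F)F)[O:6]1`

`N#CC[C:1]#[N+:2][S-:5].CC[C:4](C1CC1)=[O:6]>>CC[C@@:4]1(C2CC2)[S:5][N:2]=[C:1](CC#N)[O:6]1`

Read from left to right, both reactions drawn here are of one class: each is a 1,3-dipolar cycloaddition of a nitrile sulfide to a carbonyl group.

The single change between the two structures sits on C1. The difluoromethyl member has a difluoromethyl group there, a carbon bearing two fluorines and one hydrogen; the cyanomethyl member has a cyanomethyl group, a methylene carbon bearing a cyano group. C1 gains a bond in the reaction, and the changed group stands directly on that reacting atom. In each member one partner is a nitrile sulfide, with C1 triply bonded to N2, a positive charge on N2 and a negative charge on the terminal sulfur S5. The other partner is the same ketone in both members: its carbonyl carbon C4 carries an ethyl group and a cyclopropyl ring and is doubly bonded to O6. Two bonds form, C1-O6 and S5-C4. No pair of bonded atoms comes apart. O6-C4 drops to a single bond, and C1-N2, drawn triple in the nitrile sulfide, is drawn double in the product. Each product is a five-membered ring of one oxygen, one sulfur, one nitrogen and two carbons. In that ring the link between N2 and S5 remains, C1 keeps the varied group, and C4 keeps the ethyl group and the cyclopropyl ring.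

Each structure is the one optimised at B3LYP-D3(BJ)/def2-SVP, whatever the level of its energy; the numbers compared are electronic energies in the gas phase; at 1.0 kcal/mol or less a gap counts as too close to call; either member's barrier starts from the separated molecules.

The barriers at M06-2X/def2-TZVP are 8.7 kcal/mol for the difluoromethyl member and 7.3 kcal/mol for the cyanomethyl member; the cyanomethyl member's is the lower by 1.4 kcal/mol.

At ωB97M-V/def2-TZVP the calculation gives 6.4 kcal/mol for the difluoromethyl member and 4.7 kcal/mol for the cyanomethyl member; between the two lies a gap of 1.7 kcal/mol, the cyanomethyl member being the lower.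

The barriers move by -2.3 kcal/mol for the difluoromethyl member and by -2.6 kcal/mol for the cyanomethyl member between M06-2X/def2-TZVP and ωB97M-V/def2-TZVP: the gap (the cyanomethyl member's barrier less the difluoromethyl member's) goes from -1.4 kcal/mol to -1.7 kcal/mol and so moves by 0.3 kcal/mol.

Across 31 counted pairs of 31 reactions in this class, a barrier's move has a median size of 1.9 kcal/mol, a gap's move one of 0.4 kcal/mol, and eight of ten gaps move by no more than 0.6 kcal/mol; counted over the 25 pairs whose gap is called at M06-2X/def2-TZVP: the same order at ωB97M-V/def2-TZVP in 25, the other order in none, too close to call in none; this pair is one of those counted.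

If a further pair of this class is in question, take the gap at M06-2X/def2-TZVP as the estimate of the gap at ωB97M-V/def2-TZVP, usually to within 0.6 kcal/mol; the barriers themselves move at least twice as far: 1.9 kcal/mol in the median against 0.4 kcal/mol; these numbers leave aside how near either level comes to the truth.

Worked on this pair: a move of 0.3 kcal/mol, within the 0.6 kcal/mol that eight of ten keep; the cyanomethyl member has the lower barrier at M06-2X/def2-TZVP and at ωB97M-V/def2-TZVP alike: the order holds.

How often such an estimate holds was counted on some computed cases of the class; for further cases it may hold less often.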